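Bonds to make and break in `Oc1ccc([C:10](=[CH:9]/[CH:7]=[CH2:5])/[CH:11]=[CH:4]\[CH3:2])cc1>>Oc1ccc([C:10](/[CH:9]=[CH:7]\[CH3:5])=[CH:11]/[CH:4]=[CH2:2])cc1`: H2-C5 forms, H2-C2 breaks. As drawn, from left to right, this step is a [1,7]-sigmatropic hydrogen shift.

The reactant is a phenol that carries, para to its hydroxyl group, an open chain of seven carbons, running C2, C4, C11, C10, C9, C7, C5. The ring is bonded to the chain at its middle atom, C10, which bears no hydrogen. C4, C11, C9 and C7 each bear one hydrogen. At one end of the chain stands C2, a methyl carbon bonded to C4, with H2 among its three hydrogens. At the other end stands C5, a methylene end. Five carbons lie between C2 and C5, and the two share no bond. C4-C11, C10-C9 and C7-C5 are drawn double, while C2-C4, C11-C10 and C9-C7 are drawn single. As drawn, C2 and C10 stand cis across C4-C11, and C7 and C11 stand cis across C10-C9.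

In the same step that passes H2 from C2 to C5, C2-C4, C11-C10 and C9-C7 each rise to a double bond, and C4-C11, C10-C9 and C7-C5 each drop to a single bond. No bond of the ring or of the hydroxyl group changes. In the product, C5 is the methyl carbon and bears the former H2, C2 is the methylene end, and C10 bears the ring with a new double bond to C11. With the labels taken away, both sides are the same molecule.

The geometries come from B3LYP-D3(BJ)/def2-SVP; the barriers, electronic energies in the gas phase, count from the reactant at its lowest located minimum. This step's barrier reads 20.7 kcal/mol at B3LYP-D3(BJ)/def2-SVP and 27.1 kcal/mol at ωB97M-V/def2-TZVP, a move by +6.4 kcal/mol. Among the 151 steps of its class computed alike the median move is +6.5 kcal/mol; between +5.7 kcal/mol and +7.3 kcal/mol lie eight of ten: this step lies inside that span. For a next step of this class computed alike: add the class's median to the barrier at B3LYP-D3(BJ)/def2-SVP and allow for 0.8 kcal/mol: so near the sum came to the barrier at ωB97M-V/def2-TZVP in eight of ten or more of these steps. Tried on this step: 27.2 kcal/mol expected, 27.1 kcal/mol found at ωB97M-V/def2-TZVP: off by 0.1 kcal/mol, inside the allowance.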